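`[CH:7]#[CH:5].c1ccc2c(c1)O[B:6]([Br:4])O2`

Note to self, drawn structures before anything else. Boron B6 in `c1ccc2c(c1)O[B:6]([Br:4])O2` carries Br4 and two oxygens, and those oxygens tie it into a five-membered ring with two adjacent carbons of a benzene ring. The other molecule, `[CH:7]#[CH:5]`, is plain ethyne: C7 and C5 are joined by a triple bond, and each carries one hydrogen and no other group. The whole step as drawn: `[CH:7]#[CH:5].c1ccc2c(c1)O[B:6]([Br:4])O2>>c1ccc2c(c1)O[B:6](/[CH:7]=[CH:5]\[Br:4])O2`. The step drawn here, read from left to right, is a haloboration of an alkyne, boron and the halogen adding to one side over four centres. Two bonds form and one breaks. C7-B6 is a new bond, joining boron to one alkyne carbon. C5-Br4 is the other new bond, joining bromine to the other alkyne carbon. B6-Br4 breaks, the bromine passing from boron to C5. C7-C5, triple in ethyne, stands as a double bond in the product `c1ccc2c(c1)O[B:6](/[CH:7]=[CH:5]\[Br:4])O2`. There, C7 carries B6 and one hydrogen, C5 carries Br4 and one hydrogen, and B6 and Br4 lie cis across that double bond. B6 has three neighbours in each boron species: Br4 and two oxygens on the left of the arrow, C7 and two oxygens on the right. Every structure stays as optimised in the gas phase; a solvent model changes the energy alone; every barrier is taken from the separated molecules; the level is B3LYP-D3(BJ)/def2-SVP throughout, and the kind of energy is electronic. For this step a barrier of 23.4 kcal/mol in the gas phase stands beside one of 22.2 kcal/mol in a conductor-like polarizable continuum model of toluene: the change of medium shifts the barrier by -1.2 kcal/mol. Among the steps counted for the class, 87 in all, eight of ten shifts lie from -3.0 kcal/mol to -0.9 kcal/mol, around a median of -1.9 kcal/mol; this step, itself counted, lies within that span. For a further step that belongs to this class, the barrier in the conductor-like model of toluene is estimated as the one in the gas phase less 1.9 kcal/mol; that estimate has a margin of 1.1 kcal/mol, the farthest that the span runs from its median; the margin is on the shift alone, not on how true the continuum model is; with 1.1 kcal/mol of margin on 1.9 kcal/mol, eight cases of ten share the sign of the shift, while its size runs from -3.0 kcal/mol to -0.9 kcal/mol: which way is settled, how far is not. Carried out on this step, the rule gives 23.4 kcal/mol less 1.9 kcal/mol, that is 21.5 kcal/mol, while the conductor-like model of toluene gives 22.2 kcal/mol, a distance of 0.7 kcal/mol, inside the margin; without the 1.9 kcal/mol of the rule the gap is 1.2 kcal/mol.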